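`C[C:1]1=[C:9](F)[CH2:8][O:2][S@:3](=O)[CH2:7]1>>C[C:1]([C:9](F)=[CH2:8])=[CH2:7].O=[S:3]=[O:2]`

`COC(=O)[C:9]1=[C:1](C)[CH2:7][S@:3](=O)[O:2][CH2:8]1>>COC(=O)[C:9]([C:1](C)=[CH2:7])=[CH2:8].O=[S:3]=[O:2]`

The two reactions shown share their class: either one, taken from left to right as drawn, is a retro-hetero-Diels-Alder loss of sulfur dioxide from a sultine to a diene.

The fluoro member and the methoxycarbonyl member share one ring skeleton and one set of bond changes. The left-hand side of each holds a single molecule, a six-membered ring of C1, C9, C8, O2, S3 and C7, with a double bond between C1 and C9 and an exocyclic oxygen on S3. The right-hand side of each holds two molecules: an open-chain diene with the carbon sequence C7, C1, C9, C8, and sulfur dioxide, which contains S3, O2 and the exocyclic oxygen. Two bonds break, C7-S3 and C8-O2, and the ring is gone. C7-C1 rises to a double bond, C9-C8 rises to a double bond, O2-S3 rises to a double bond, and C1-C9 drops to a single bond. One group differs between the two reactions: the fluoro member carries a fluorine atom on C9, and the methoxycarbonyl member carries a methoxycarbonyl group there, bound through its carbonyl carbon. On the left-hand side this group sits on a carbon of the C1-C9 double bond, next to C8, the carbon whose bond to O2 breaks. On the right-hand side it sits on C9, an inner carbon of the diene, bonded to the methylene end C8.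

The same structures, those optimised in the gas phase, are used in both media; lower means more negative or less positive, and a lower member is named only where the two differ by more than 1.0 kcal/mol; right-hand side less left-hand side, taken between the separate, relaxed molecules of the two sides: that is either member's reaction energy; the level B3LYP-D3(BJ)/def2-SVP and electronic energy are common to the four reaction energies. The fluoro member's reaction energy in the gas phase amounts to 13.7 kcal/mol, the methoxycarbonyl member's to 16.9 kcal/mol; the difference comes to 3.2 kcal/mol, and the lower value belongs to the fluoro member. For the reaction energy in a conductor-like polarizable continuum model of acetonitrile the calculation returns 14.2 kcal/mol for the fluoro member and 17.7 kcal/mol for the methoxycarbonyl member; the difference comes to 3.5 kcal/mol, and the lower value belongs to the fluoro member. The methoxycarbonyl member's reaction energy less the fluoro member's equals the energy of an exchange on paper, in which the methoxycarbonyl member's reaction runs forwards and the fluoro member's backwards. On going from the gas phase to the conductor-like model of acetonitrile the reaction energy of the fluoro member shifts by +0.5 kcal/mol, the one of the methoxycarbonyl member by +0.8 kcal/mol; with its sign, the difference is +3.2 kcal/mol before and +3.5 kcal/mol after the change, 0.3 kcal/mol apart. For this class the count runs over 306 pairs, which draw on 266 reactions: signs aside, the median is 0.6 kcal/mol for a reaction energy's shift and 0.3 kcal/mol for a difference's change, and 0.7 kcal/mol bounds the change in eight pairs out of ten; a lower member can be named in the gas phase in 159 pairs: in the conductor-like model of acetonitrile the same member is lower in 140, the other in none, and the call is too close in 19; the pairs counted for the class include this pair. In the case of one more pair from this class, take the difference in the conductor-like model of acetonitrile to be its value in the gas phase: within 0.7 kcal/mol of that value eight times out of ten; of the 159 ranked pairs the ranking survives in 140; single reaction energies are shifted at least twice as much, 0.6 kcal/mol against 0.3 kcal/mol in the median; whether the continuum model is right in itself, these counts do not say. In this pair the difference changes by 0.3 kcal/mol, within the rule's 0.7 kcal/mol; in the gas phase as in the conductor-like model of acetonitrile, the lower reaction energy belongs to the fluoro member.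

How often such an estimate holds was counted on some computed cases of the class; for further cases it may hold less often.

A basis as small as def2-SVP describes oxidised sulfur poorly. With the geometries unchanged, a better level, ωB97M-V/def2-TZVP, gives gas-phase reaction energies of +7.3 kcal/mol for the fluoro member and +10.6 kcal/mol for the methoxycarbonyl member.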